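Before any number is trusted, what do the drawn structures themselves say? In `COC(=O)C[N+:8](=[CH2:3])[O-:4]` the carbon C3 is a bare methylene end, doubly bonded to the positively charged N8, which also carries the negatively charged O4 and a methylene group leading to a methyl ester. In `C/[CH:7]=[CH:5]/C=O` the double bond C7-C5 bears a methyl group on C7 and an aldehyde group on C5. The product `COC(=O)C[N:8]1[CH2:3][C@@H:7](C)[C@H:5](C=O)[O:4]1` holds a ring of five atoms as drawn, with the methyl and aldehyde groups on neighbouring ring carbons.

Which bonds have to change? C3-C7 forms and O4-C5 forms. C3-N8 drops to a single bond, and C7-C5 drops to a single bond as well. At the saddle point the reacting atoms form a ring of five atoms, in the exo arrangement, with the aldehyde carbonyl group s-cis to the double bond C7-C5.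

Where do the structures come from? The saddle point and the minima on both sides were optimised at B3LYP-D3(BJ)/def2-SVP in the gas phase; each other level is a single energy evaluation on those same structures. What convention do the energies obey? Throughout, energies are given in electronic energy at B3LYP-D3(BJ)/def2-SVP in the gas phase, unless something else is named, and a barrier is counted from the separated molecules.

How far does the barrier of this step depend on the level that is named beside it? A sceptic asks for the shifts, one level at a time. What does the dispersion term alone contribute? In the calculation, at B3LYP-D3(BJ)/def2-SVP, in electronic energy, the D3(BJ) dispersion term lowers the barrier, counted from the separated molecules, by 8.2 kcal/mol. What does the change to the next level do, with the basis set kept? Here going from B3LYP-D3(BJ)/def2-SVP to PBE0-D3(BJ)/def2-SVP//B3LYP-D3(BJ)/def2-SVP, in electronic energy in the gas phase, lowers the barrier, counted from the separated molecules, by 1.8 kcal/mol. And with the other basis set? For that level, going from B3LYP-D3(BJ)/def2-SVP to PBE0-D3(BJ)/def2-TZVP//B3LYP-D3(BJ)/def2-SVP, in electronic energy in the gas phase, raises the barrier, counted from the separated molecules, by 4.0 kcal/mol. One level remains, and going from B3LYP-D3(BJ)/def2-SVP to ωB97X-D/def2-TZVP//B3LYP-D3(BJ)/def2-SVP, in electronic energy in the gas phase, raises the barrier, counted from the separated molecules, by 8.5 kcal/mol.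

How high, then, is the barrier itself at each of these levels? Keeping the structures of the saddle point and of the minima on both sides as B3LYP-D3(BJ)/def2-SVP gave them, the barrier in electronic energy above the separated molecules in the gas phase is 2.9 kcal/mol at B3LYP-D3(BJ)/def2-SVP, 11.1 kcal/mol at B3LYP/def2-SVP, 1.0 kcal/mol at PBE0-D3(BJ)/def2-SVP, 6.9 kcal/mol at PBE0-D3(BJ)/def2-TZVP and 11.3 kcal/mol at ωB97X-D/def2-TZVP.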